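We begin with the ring in which the bonds change, and we read it from the reaction as drawn: `COC(=O)[c:6]1o[cH:9][cH:8][cH:7]1.Fc1cc(F)cc([CH:5]=[O:4])c1>>COC(=O)[C@:6]12O[C@H:9]([CH:8]=[CH:7]1)[O:4][C@@H:5]2c1cc(F)cc(F)c1`. At the saddle point the reacting atoms form a ring of six atoms, C6, C7, C8, C9, O4 and C5, and the shape of this transition state is endo. As drawn, from left to right, this step is a hetero-Diels-Alder reaction of a diene with a heterodienophile.

On the left we have a five-membered ring with the ring oxygen between C6 and C9, and C6 carries the ester group. The partner is an aldehyde: C5 is its carbon, bonded to the difluorophenyl ring, and O4 is its oxygen. Reading across the arrow, C6-C5 forms and C9-O4 forms, so two new bonds appear. C5-O4 drops to a single bond. C6-C7 and C8-C9 each drop to a single bond, and C7-C8 rises to a double bond. The ring oxygen stays bonded to C6 and C9 on both sides of the arrow.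

We locate the saddle point and the minima on both sides at B3LYP-D3(BJ)/def2-SVP in the gas phase. Every other level we use is a single point on those structures. So let us put the open questions on the board. How high is this saddle point above the separated molecules? How far does that number differ when we change the basis set, and how far when we change both the functional and the basis set? And where does the reaction energy stand at each level?

What follows is electronic energy at B3LYP-D3(BJ)/def2-SVP in the gas phase, with each barrier counted from the separated molecules, wherever nothing else is named. We take the other levels one at a time, B3LYP-D3(BJ)/6-31G(d) and then M06-2X/6-311+G(d,p). With the basis set as the one difference, with B3LYP-D3(BJ)/def2-SVP as the reference, B3LYP-D3(BJ)/6-31G(d)//B3LYP-D3(BJ)/def2-SVP moves the barrier, counted from the separated molecules, by no more than 0.8 kcal/mol, in electronic energy in the gas phase: the two values count as about the same. With a different functional and a different basis set, with B3LYP-D3(BJ)/def2-SVP as the reference, M06-2X/6-311+G(d,p)//B3LYP-D3(BJ)/def2-SVP moves the barrier, counted from the separated molecules, by no more than 0.7 kcal/mol, in electronic energy in the gas phase: the two values count as about the same.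

Now the barriers themselves, in the same order of levels, starting from the level of the geometry. Level after level on the same structures (the saddle point and the minima on both sides, from B3LYP-D3(BJ)/def2-SVP), the barrier in electronic energy above the separated molecules in the gas phase reads 23.6 kcal/mol at B3LYP-D3(BJ)/def2-SVP, 22.8 kcal/mol at B3LYP-D3(BJ)/6-31G(d) and 22.9 kcal/mol at M06-2X/6-311+G(d,p).

Now the reaction energies, in that order again. Between the two sides of this step, we start with a reaction energy of 12.0 kcal/mol between the separate, relaxed molecules of the two sides, in electronic energy at B3LYP-D3(BJ)/def2-SVP in the gas phase. Next on the board comes a reaction energy of 10.7 kcal/mol between the separate, relaxed molecules of the two sides, in electronic energy at B3LYP-D3(BJ)/6-31G(d)//B3LYP-D3(BJ)/def2-SVP in the gas phase. Last we write down a reaction energy of 6.5 kcal/mol between the separate, relaxed molecules of the two sides, in electronic energy at M06-2X/6-311+G(d,p)//B3LYP-D3(BJ)/def2-SVP in the gas phase.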